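`C=C/[CH:4]=[CH:9]\[CH:2]=[CH:8]/[CH2:1]C1CCCC1`

A cyclopentyl group sits on C1, beside the migrating hydrogen H1, and a vinyl group sits on C4 in the step `C=C/[CH:4]=[CH:9]\[CH:2]=[CH:8]/[CH2:1]C1CCCC1>>C=C[CH2:4]/[CH:9]=[CH:2]\[CH:8]=[CH:1]\C1CCCC1`.

The step drawn here, read from left to right, is a [1,5]-sigmatropic hydrogen shift.

What must change? The bond H1-C1 breaks and the bond H1-C4 forms. C1-C8 rises to a double bond and C2-C9 rises to a double bond. C8-C2 drops to a single bond and C9-C4 drops to a single bond.

How hard should that be? One would expect H1 to be shared between C1 and C4 on the way across. The forecaster reasoned that these two carbons would be held apart. It expected the carbon framework to have to flatten and fold. The cyclopentyl group should help only slightly. The vinyl group should extend conjugation a little.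

And where should the step end? The forecaster reasoned that the product would lose the extra conjugation of three double bonds in a row. It mistook the C1-C8 double bond, which is disubstituted just like the double bonds that are lost, for a more substituted one, and so expected it to offset part of that cost. On balance the step should be uphill.

The setting, unless another is named: electronic energy, ωB97M-V/def2-TZVP//B3LYP-D3(BJ)/def2-SVP, the gas phase, with a barrier measured from the reactant at its lowest located minimum.

How high is the saddle point? Its height comes out as a 41.8 kcal/mol barrier in electronic energy above the reactant at its lowest located minimum at ωB97M-V/def2-TZVP//B3LYP-D3(BJ)/def2-SVP in the gas phase. The blind forecast of 34.0 kcal/mol for the barrier in electronic energy above the reactant at its lowest located minimum at ωB97M-V/def2-TZVP//B3LYP-D3(BJ)/def2-SVP in the gas phase turned out 7.8 kcal/mol too low.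

Does that figure depend on the kind of energy? Zero-point energy is the vibrational energy that a molecule keeps even in its lowest vibrational state. Counting it gives a 38.6 kcal/mol barrier in electronic energy with zero-point energy above the reactant at its lowest located minimum at ωB97M-V/def2-TZVP//B3LYP-D3(BJ)/def2-SVP in the gas phase. Enthalpy comes next, with a 37.8 kcal/mol barrier in enthalpy above the reactant at its lowest located minimum at ωB97M-V/def2-TZVP//B3LYP-D3(BJ)/def2-SVP in the gas phase. Free energy brings a 40.8 kcal/mol barrier in free energy (harmonic, 1 atm) above the reactant at its lowest located minimum at ωB97M-V/def2-TZVP//B3LYP-D3(BJ)/def2-SVP in the gas phase. A separate treatment of the low modes brings a 39.8 kcal/mol barrier in free energy (low modes after Grimme, 1 atm) above the reactant at its lowest located minimum at ωB97M-V/def2-TZVP//B3LYP-D3(BJ)/def2-SVP in the gas phase. The other standard state brings a 40.8 kcal/mol barrier in free energy (harmonic, 1 M) above the reactant at its lowest located minimum at ωB97M-V/def2-TZVP//B3LYP-D3(BJ)/def2-SVP in the gas phase and a 39.8 kcal/mol barrier in free energy (low modes after Grimme, 1 M) above the reactant at its lowest located minimum at ωB97M-V/def2-TZVP//B3LYP-D3(BJ)/def2-SVP in the gas phase.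

Does the starting point of the count matter? So far the zero has been the reactant at its lowest located minimum. The path itself begins at a minimum of its own, and that zero gives a 35.3 kcal/mol barrier in electronic energy above the minimum at the reactant end of the path at ωB97M-V/def2-TZVP//B3LYP-D3(BJ)/def2-SVP in the gas phase.

Where does the step lead? The path ends with a -2.3 kcal/mol reaction energy in electronic energy between the minima at the two ends of the path at ωB97M-V/def2-TZVP//B3LYP-D3(BJ)/def2-SVP in the gas phase. A second level yields a -0.6 kcal/mol reaction energy in electronic energy between the minima at the two ends of the path at B3LYP-D3(BJ)/def2-SVP in the gas phase. Another pair of minima yields a 2.5 kcal/mol reaction energy in electronic energy between the reactant and the product, each at its lowest located minimum at ωB97M-V/def2-TZVP//B3LYP-D3(BJ)/def2-SVP in the gas phase. The blind forecast of 2.0 kcal/mol for the reaction energy in electronic energy between the reactant and the product, each at its lowest located minimum at ωB97M-V/def2-TZVP//B3LYP-D3(BJ)/def2-SVP in the gas phase turned out 0.5 kcal/mol too low, which counts as a hit.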